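`CCC[C-:8]([C:5](C)=[CH2:7])[N+:2](C)=[CH2:9]>>CCC[C:8]1=[C:5](C)[CH2:7][CH2:9][N:2]1C`

`C[C:5](=[CH2:7])[C-:8](c1cccc(F)c1)[N+:2](C)=[CH2:9]>>C[C:5]1=[C:8](c2cccc(F)c2)[N:2](C)[CH2:9][CH2:7]1`

As drawn, from left to right, either reaction is a 1,5-electrocyclisation of a C-vinyl azomethine ylide.

What stays the same in both reactions is the chain of five atoms C7, C5, C8, N2 and C9. Each reactant is an azomethine ylide, drawn with a formal negative charge on C8 and a formal positive charge on N2. N2 carries a methyl group and is double-bonded to the methylene carbon C9. C8 is bonded to N2 and to C5, and C5 carries a methyl group and is double-bonded to the methylene carbon C7. In both members C9-C7 forms and closes the ring. In the same step C8-C5 rises to a double bond, while N2-C9 and C5-C7 each drop to a single bond. The one group that is changed sits on C8: a propyl group in the propyl member, and a 3-fluorophenyl group in the 3-fluorophenyl member, with the fluorine meta to the ring carbon bonded to C8. C8 is the middle atom of the chain, two bonds from C7 and two from C9. Each product is a neutral five-membered ring of N2, C9, C7, C5 and C8, with its double bond between C8 and C5, methyl groups on N2 and C5, and the changed group on C8.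

The kind of energy and the level stay the same throughout: electronic energy, at B3LYP-D3(BJ)/def2-SVP; either member's barrier starts from the reactant at its lowest located minimum; no lower barrier is named where the two lie within 1.0 kcal/mol; the geometries come from the gas phase for both media. The propyl member's barrier stands at 8.8 kcal/mol and the 3-fluorophenyl member's at 11.0 kcal/mol in the gas phase, a gap of 2.2 kcal/mol with the propyl member as the lower. In a conductor-like polarizable continuum model of acetonitrile the barrier is 7.8 kcal/mol for the propyl member and 11.0 kcal/mol for the 3-fluorophenyl member; between the two lies a gap of 3.2 kcal/mol, the propyl member being the lower. The propyl member's barrier moves by -1.0 kcal/mol from the gas phase to the conductor-like model of acetonitrile, the 3-fluorophenyl member's by 0.0 kcal/mol; the gap, the 3-fluorophenyl member's barrier less the propyl member's, goes from +2.2 kcal/mol to +3.2 kcal/mol: a move of 1.0 kcal/mol. Over 169 counted pairs, made of 127 reactions of this class, barriers move by 0.3 kcal/mol in the median, gaps by 0.3 kcal/mol, each taken without its sign; in eight of ten pairs the gap moves by 0.8 kcal/mol at most; of the 86 pairs whose gap is called in the gas phase, the order in the conductor-like model of acetonitrile is the same in 67, the reverse in none and too close to call in 19; this pair is among those counted. With a further pair of the class in view, carry the gap over from the gas phase to the conductor-like model of acetonitrile unchanged and allow 0.8 kcal/mol, which covers eight cases of ten; the barriers themselves move no further in this class: 0.3 kcal/mol in the median against 0.3 kcal/mol; these numbers are on the change of medium alone, not on how true the continuum model is. The gap of this pair moves by 1.0 kcal/mol, which lies beyond the 0.8 kcal/mol that covers eight cases of ten; the pair's order holds: the propyl member has the lower barrier in the gas phase and in the conductor-like model of acetonitrile.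

How often such an estimate holds was counted on some computed cases of the class; for further cases it may hold less often.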